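`COc1ccc([C:6]2=[CH:2][C@H:4](C)[S:9](=O)(=O)[CH2:3]2)cc1>>COc1ccc([C:6](/[CH:2]=[CH:4]/C)=[CH2:3])cc1.O=[S:9]=O`

`CC(=O)OC[C:6]1=[CH:2][C@H:4](C)[S:9](=O)(=O)[CH2:3]1>>CC(=O)OC[C:6](/[CH:2]=[CH:4]/C)=[CH2:3].O=[S:9]=O`

The two reactions drawn here belong to one class: read from left to right, each is a cheletropic loss of sulfur dioxide from a 3-sulfolene to a diene.

What stays the same in both reactions is the five-membered ring, which runs C6, C2, C4, S9, C3 and closes through a bond from C3 to C6. S9 is the ring sulfur and carries two oxygens. C6 and C2 share the ring's carbon-carbon double bond. C4 carries a methyl group and one hydrogen, and C3 is a plain methylene between S9 and C6.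

In the 4-methoxyphenyl member and the acetoxymethyl member alike, C4-S9 and C3-S9 break in the same step, and the drawing shows no new connection between atoms. The double bonds shift along the carbon chain: C4-C2 rises to a double bond, C6-C3 rises to a double bond, and C2-C6 drops to a single bond.

The one thing changed is the group on C6. In the 4-methoxyphenyl member it is a benzene ring joined to C6 through a ring carbon, with a methoxy group on the ring carbon opposite. In the acetoxymethyl member it is a methylene joined to C6, and that methylene bears the oxygen of an acetate ester. This group stands next to C3, whose bond to S9 breaks, and C6 itself keeps its three neighbours.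

Each reaction gives sulfur dioxide, made up of S9 and its two oxygens, and an open-chain diene. In that diene, C3 is a terminal methylene double-bonded to C6, which bears the group, and C2 is double-bonded to C4, which bears the methyl group.

The zero of both barriers is the reactant at its lowest located minimum; which barrier is the lower is said only for gaps over 1.0 kcal/mol; the numbers compared are electronic energies in the gas phase; the geometries come from B3LYP-D3(BJ)/def2-SVP for both levels.

The barriers at B3LYP-D3(BJ)/def2-SVP are 19.6 kcal/mol for the 4-methoxyphenyl member and 16.2 kcal/mol for the acetoxymethyl member; between the two lies a gap of 3.4 kcal/mol, the acetoxymethyl member being the lower.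

At ωB97M-V/def2-TZVP the calculation gives 32.5 kcal/mol for the 4-methoxyphenyl member and 30.7 kcal/mol for the acetoxymethyl member; the gap is 1.8 kcal/mol, and the lower barrier is the acetoxymethyl member's.

The barriers move by +12.9 kcal/mol for the 4-methoxyphenyl member and by +14.5 kcal/mol for the acetoxymethyl member between B3LYP-D3(BJ)/def2-SVP and ωB97M-V/def2-TZVP; the acetoxymethyl member's barrier less the 4-methoxyphenyl member's makes a gap of -3.4 kcal/mol before the change and of -1.8 kcal/mol after, a move of 1.6 kcal/mol.

With 397 pairs of 293 reactions of this class counted, a gap moves by 0.6 kcal/mol in the median where a barrier moves by 13.9 kcal/mol (sizes alone), and by 1.1 kcal/mol or less in eight pairs of ten; the order that is called at B3LYP-D3(BJ)/def2-SVP, in 225 pairs, stands at ωB97M-V/def2-TZVP in 188, is turned round in none and is too close to call in 37; this pair is among those counted.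

Should a further pair of this class come up, carry the gap over from B3LYP-D3(BJ)/def2-SVP to ωB97M-V/def2-TZVP unchanged and allow 1.1 kcal/mol, which covers eight cases of ten; a single barrier is another matter: its median move, 13.9 kcal/mol, is at least twice the gap's, 0.6 kcal/mol; what is counted is what the change of level does to a pair's gap, not the error of either level.

This pair's own move of the gap, 1.6 kcal/mol, lies beyond the 1.1 kcal/mol that covers eight cases of ten; the order of the two holds, with the acetoxymethyl member the lower at B3LYP-D3(BJ)/def2-SVP as at ωB97M-V/def2-TZVP.

How often such an estimate holds was counted on some computed cases of the class; for further cases it may hold less often.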